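Which bonds have to be made and which lose bond order in `C[C:6](C)=[S+:2][O-:1].C[C:5]#[C:7]c1ccc(Br)cc1>>C[C:6]1(C)[S:2][O:1][C:5](C)=[C:7]1c1ccc(Br)cc1`, and what barrier does the step have? As drawn, from left to right, this step is a 1,3-dipolar cycloaddition of a sulfine (a thiocarbonyl oxide) to an alkyne. Two bonds have to be made, C6-C7 and O1-C5, and none breaks outright as drawn; the C6-S2 double bond drops to a single bond, and the C7-C5 triple bond drops to a double bond. One molecule is the sulfine. Its carbon, C6, carries two methyl groups and is doubly bonded to S2, and S2 carries O1 through a single bond. As drawn, S2 has the formal positive charge and O1 the formal negative charge. The three atoms form a chain, with carbon at one end and oxygen at the other. The second molecule is an alkyne with two different ends: C5 carries a methyl group, and C7 carries a phenyl ring that has bromine at the ring position opposite the attachment to C7. Each end of the sulfine chain meets one alkyne carbon: C6 bonds to the ring-bearing C7, and O1 bonds to the methyl-bearing C5. What is new in the product is a ring of five atoms, C6, S2, O1, C5 and C7, uncharged as drawn. C6 now bears its two methyl groups, S2 and C7, and S2 bears single bonds to C6 and O1. Barriers from the complex of the two partners, in electronic energy, in the gas phase, on geometries optimised at B3LYP-D3(BJ)/def2-SVP. Between B3LYP-D3(BJ)/def2-SVP and ωB97M-V/def2-TZVP this step's barrier moves by +7.2 kcal/mol: from 23.9 kcal/mol to 31.1 kcal/mol. That move has a median of +6.9 kcal/mol in its class (40 steps computed alike) and runs from +5.9 kcal/mol to +7.6 kcal/mol in eight of ten: this step lies inside that span. In eight of ten or more of these steps the class's median, added to the barrier at B3LYP-D3(BJ)/def2-SVP, gave the barrier at ωB97M-V/def2-TZVP to within 1.0 kcal/mol: on a next step of the class computed alike allow for that much. This step's own sum, 30.8 kcal/mol, misses its barrier at ωB97M-V/def2-TZVP by 0.3 kcal/mol: within the allowance.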